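The step is drawn as `C[CH:2]=[N+:4]=[N-:7].CO[C:3]#[CH:9]>>CO[C:3]1=[CH:9][N:7]=[N:4][C@@H:2]1C`. As drawn, from left to right, this step is a 1,3-dipolar cycloaddition of a diazo compound to an alkyne. C2, the diazo carbon of diazoethane, carries a methyl group and one hydrogen and is bonded to N4, the inner nitrogen, which bears the positive formal charge; N7, the outer nitrogen, bears the negative one. In methoxyacetylene the methoxy group sits on C3 and a hydrogen on C9, the two carbons joined by the triple bond. Two bonds form: C2-C3 joins the diazo carbon to the methoxy-bearing carbon, and N7-C9 joins the outer nitrogen to the hydrogen-bearing carbon of the alkyne. C2-N4 drops to a single bond, and C3-C9 is a double bond in the product. That product is an uncharged five-membered ring in which C2 carries four different substituents, drawn as one configuration. The structures are the gas-phase ones throughout, and a solvent model is laid on them in single-point calculations; every barrier here is an electronic energy at B3LYP-D3(BJ)/def2-SVP; a barrier is counted from the separated molecules. This step's barrier is 9.3 kcal/mol in the gas phase and 10.4 kcal/mol in a conductor-like polarizable continuum model of toluene; the shift with the change of medium is +1.1 kcal/mol. Across the 739 steps counted in this class, the median shift of the barrier is +1.0 kcal/mol; eight of ten lie between +0.1 kcal/mol and +1.7 kcal/mol; this step is one of the counted; it lies within that span. With a further step of the class in view, the estimate of the barrier in the conductor-like model of toluene is the value in the gas phase plus 1.0 kcal/mol; the margin on that is 0.9 kcal/mol, the span's greatest distance from the median; what the margin covers is the shift's spread among the counted steps, not a model's error; the margin of this class is larger than half of its median shift (0.9 kcal/mol against 1.0 kcal/mol): in eight of ten counted steps the barrier shifts the same way, by +0.1 kcal/mol at one end and +1.7 kcal/mol at the other, so the class gives the direction and not the size. On the present step 9.3 kcal/mol plus 1.0 kcal/mol comes out at 10.3 kcal/mol; in the conductor-like model of toluene the calculation finds 10.4 kcal/mol, a distance of 0.1 kcal/mol, inside the margin; with nothing added the gap would be 1.1 kcal/mol.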